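Exam question: for the step `O=S(=O)(c1ccccc1)[N:5]=[N+:4]=[N-:1].C/[CH:2]=[CH:8]/C=O>>C[C@H:2]1[N:5](S(=O)(=O)c2ccccc2)[N:4]=[N:1][C@@H:8]1C=O`, follow the path from the reactant end to the product end, and say where the transition state lies and how high the barrier is.

Answer. At the reactant end there are two separate molecules. One is the azide, a chain of three nitrogen atoms in which N5 carries the benzenesulfonyl group, N4 bears a formal positive charge and N1, at the open end of the chain, bears a formal negative charge. The other is an alkene: C2 carries a methyl group, C8 carries the aldehyde group, and a double bond joins the two carbon atoms.

In the product N5 is bonded to C2 and N1 is bonded to C8, so a ring closes that holds C2, N5, N4, N1 and C8, five atoms in all. The benzenesulfonyl, methyl and aldehyde groups stay on the atoms that carried them. Two bonds form, N5-C2 and N1-C8. C2-C8 drops to a single bond, and N5-N4 drops to a single bond. N1-N4 is drawn double on both sides, and the formal charges of the azide are gone from the product.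

The step drawn here, read from left to right, is a 1,3-dipolar cycloaddition of an azide to an alkene.

For the path itself, unless something else is named, an energy here is an electronic energy at B3LYP-D3(BJ)/def2-SVP in the gas phase, and a barrier is counted from the complex of the two partners. By bond order is meant the Wiberg bond order in the IAO basis, by charge the IAO charge. The atoms to look at along the path are N5 and C2, and N1 and C8. 26% into the stretch of the path in which the bonds change, the electronic energy at B3LYP-D3(BJ)/def2-SVP in the gas phase stands at 15.9 kcal/mol above the complex of the two partners; N5-C2 is 2.21 Å long (bond order 0.19), N1-C8 is 2.48 Å long (0.13).

Where does the transition state lie? The transition state comes at 44% of the stretch of the path in which the bonds change. In it the reacting atoms form a ring of five atoms, and the carbonyl group on C8 is s-cis.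

How far have the two forming bonds come at that transition state? The two forming bonds have made 36% of their change in bond order at the transition state, on average: by that measure (under 40% early, over 60% late) it is early; where it lies on the way, in per cent of the stretch, is another measure.

How high is the barrier? The calculation gives a barrier in electronic energy above the complex of the two partners at B3LYP-D3(BJ)/def2-SVP in the gas phase that comes to 18.7 kcal/mol. Beside it stands a barrier in electronic energy above the complex of the two partners at ωB97M-V/def2-TZVP//B3LYP-D3(BJ)/def2-SVP in the gas phase that comes to 22.5 kcal/mol. Along the path the bonds change in one stage.

On the other side of the transition state, the atoms to read are again N5, C2, N1 and C8. There, 76% into the stretch of the path in which the bonds change, the electronic energy at B3LYP-D3(BJ)/def2-SVP in the gas phase stands at 6.4 kcal/mol above the complex of the two partners; N5-C2 is 1.66 Å long (bond order 0.79), N1-C8 is 1.92 Å long (0.68).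

The point at 76% of that stretch is not the path's end: its energy stands 20.5 kcal/mol above the minimum at the product end of the path. The step has a reaction energy in electronic energy between the minima at the two ends of the path at B3LYP-D3(BJ)/def2-SVP in the gas phase that comes to -14.1 kcal/mol.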